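The forecaster reasoned from the ends of the two molecules, asking which end should pair with which. Partner A is `[NH:9]=[NH+:7][NH-:2]`, which bears N2, N7 and N9, and partner B is `[CH2:1]=[CH:8]OC`, which bears C1 and C8. Each nitrogen of partner A carries one hydrogen. N2 bears the formal negative charge and N7 the formal positive charge, and N9 is joined to N7 by a double bond. In partner B the methoxy group stands on C8, and C1 is the methylene end of the double bond. The new bonds are N9-C1 and N2-C8, and a ring closes through them. N9-N7 drops to a single bond, and C1-C8 drops to a single bond. The product ring holds three nitrogens in a row and two carbons, and the methoxy group stays on C8. The transition state in question is the exo one, with a ring of five reacting atoms.

The forecaster reasoned that the methoxy group would push electron density onto C1. It expected C1 to be the nucleophilic end of the double bond. C8 should be the end able to carry positive charge, with help from the oxygen lone pair. The forecaster mistakenly assumed that N2 would be the nucleophilic end of the nitrogen chain and that N9 would be the electrophilic end, though the two ends are equivalent by resonance. On that assumption, the pairing would join the nucleophilic carbon to the electrophilic nitrogen, and it would join the anionic nitrogen to the carbon helped by oxygen. The forecaster argued that the main flow of electrons should run from partner B into partner A. From this the forecaster expected N9-C1 to be the shorter bond at the transition state and N2-C8 to be clearly the longer one. The forecaster judged that partner A would be a high-energy species needing small distortion. It thought that the charge transfer from the vinyl ether should be strong as well. The forecaster concluded that the climb to the transition state should be an easy one. It pictured that transition state as early, with both forming bonds still long and the carbons only starting to pyramidalize. The forecaster guessed a figure for the barrier and a figure for each new bond.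

Now to the calculation, and to the question of how high the climb is. For all energies here, the level is ωB97M-V/def2-TZVP//B3LYP-D3(BJ)/def2-SVP in the gas phase and the energies are given in electronic energy, unless something else is named; a barrier is counted from the separated molecules. The computed path has a barrier in electronic energy above the separated molecules at ωB97M-V/def2-TZVP//B3LYP-D3(BJ)/def2-SVP in the gas phase that comes to 18.0 kcal/mol. The blind forecast of 13.0 kcal/mol for the barrier in electronic energy above the separated molecules at ωB97M-V/def2-TZVP//B3LYP-D3(BJ)/def2-SVP in the gas phase came out 5.0 kcal/mol too low. The step as a whole comes with a reaction energy in electronic energy between the separate, relaxed molecules of the two sides at ωB97M-V/def2-TZVP//B3LYP-D3(BJ)/def2-SVP in the gas phase that comes to -38.4 kcal/mol.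

What does the top of the climb look like? The saddle point has a single imaginary frequency of 508i cm-1. Of the stretching of the two forming bonds in the imaginary mode, N9-C1 makes up 55%.

How long are the two new bonds at that point? The optimised structure has an N9-C1 distance of 2.08 Å at the transition state. The forecast of 2.05 Å for N9-C1 came out 0.03 Å too short, which counts as a hit. For the other new bond it has an N2-C8 distance of 2.20 Å. The forecast of 2.35 Å for N2-C8 came out 0.15 Å too long, which counts as a hit. In the finished ring the calculation arrives at an N9-C1 distance of 1.46 Å at the product end of the path and an N2-C8 distance of 1.46 Å.

Lengths alone leave open how far the bonds have come, so bond orders and charges are the next thing to read. Here by bond order is meant the Wiberg bond order in the IAO basis, by charge the IAO charge, at B3LYP-D3(BJ)/def2-SVP. The new bonds appear as N9-C1 with a bond order of 0.45 at the transition state and N2-C8 with a bond order of 0.37. The old framework appears as N9-N7 with a bond order of 1.30, N7-N2 with a bond order of 1.29 and C1-C8 with a bond order of 1.46. Between the two molecules, partner B has given up 0.04 e of charge at the transition state, and partner A has taken up 0.04 e of charge at the transition state. That charge transfer is weaker than the forecaster expected.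

Now the progress along each new bond. N9-C1 stands at 44% of its change in bond order at the transition state, and N2-C8 stands at 37% of its change in bond order. The two forming bonds have made 40% of their change in bond order on average. The two new bonds come with a synchronicity of 0.92 at the transition state. On the position of the saddle point along the path, the blind forecast that the transition state would be early does not hold: this is a central transition state.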